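Look at the board with the forecaster's eyes: `Cl[C:2]1=[CH:3]CC[CH:9]=[CH:4]1.C[C:6]#[C:8]C=O>>C[C:6]1=[C:8](C=O)[C@@H:3]2CC[C@H:9]1[CH:4]=[C:2]2Cl`. What was its first thought on seeing the structures? The forecaster thought that the six-membered ring on the left would hold the diene in its reactive shape.

The step drawn here, read from left to right, is a Diels-Alder reaction with an alkyne as the dienophile.

Turning an acyl group about its bond to the alkyne carbon can give more than one saddle point, and only one of them is given here, so its barrier is not shown to be the lowest; a check of eight reactions of amide, aldehyde, trifluoromethyl ketone and diester alkynes (b3lyp-d3bj with def2-svp, up to five starts each) found two to four, the two lowest about the same in height on six, close on two.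

Which atoms belong to whom? Partner A is `Cl[C:2]1=[CH:3]CC[CH:9]=[CH:4]1`, which bears C2, C3, C4 and C9, and partner B is `C[C:6]#[C:8]C=O`, which bears C6 and C8.

Now read the drawing with me. In partner A, C3 and C9 are the ends of the diene, with C2 and C4 between them, and the chlorine stands on C2. Partner B has its triple bond between C6 and C8, with the methyl group on C6 and the aldehyde group on C8. What has to change? Two bonds form, C3-C8 and C9-C6. C2-C4 rises to a double bond. C3-C2 and C4-C9 each drop to a single bond, and C8-C6 drops from a triple to a double bond.

Which of the two new bonds should form ahead of the other? The forecaster reasoned that the aldehyde group would lower the empty orbital of the triple bond and place its larger coefficient on C6. The forecaster expected the diene end that bonds to C6 to lead. The forecaster expected the chlorine to enrich the neighbouring end C3 a little. The forecaster argued that C3 would be reaching for the less receptive carbon C8, so that this bond should lag. It expected C9-C6 to be clearly shorter than C3-C8 at the transition state.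

And how high should the climb be? The forecaster reasoned that an alkyne would be a poorer dienophile than the matching alkene and that the chlorine would dampen the diene slightly. The forecaster judged that the ring-held diene and the aldehyde group would offset both effects and keep the barrier in check. The forecaster pictured the transition state at a central stage of the path, with the triple bond only partly rehybridized.

Now you can turn to the calculation. How far apart do the reacting carbons stand at the saddle point? The optimised structure has C3-C8 measuring 2.50 Å at the transition state; the forecast of 2.38 Å for C3-C8 came out 0.12 Å too short, which counts as a hit. Its partner bond appears with C9-C6 measuring 2.07 Å. The forecast of 2.15 Å for C9-C6 came out 0.08 Å too long, which counts as a hit. For scale, you have C3-C8 measuring 1.52 Å at the product end of the path and C9-C6 measuring 1.52 Å.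

How high is the climb, and what goes into it? Energies are given in electronic energy at PBE0-D3(BJ)/def2-TZVP//B3LYP-D3(BJ)/def2-SVP in the gas phase and a barrier is counted from the separated molecules, unless something else is named. Begin with the cost of bending each molecule into its saddle-point shape. The electronic distortion energy of partner A at B3LYP-D3(BJ)/def2-SVP in the gas phase, 18.7 kcal/mol, is larger than that of partner B, 13.6 kcal/mol. Next comes the whole account: the 18.7 kcal/mol of electronic energy to distort partner A, the 13.6 kcal/mol of electronic energy to distort partner B and the electronic interaction energy of -19.5 kcal/mol between them add up to the barrier of 12.8 kcal/mol in electronic energy above the separated molecules at B3LYP-D3(BJ)/def2-SVP in the gas phase. For the barrier itself, the calculation gives a 13.5 kcal/mol barrier above the separated molecules, in electronic energy at PBE0-D3(BJ)/def2-TZVP//B3LYP-D3(BJ)/def2-SVP in the gas phase, and the blind forecast of 20.0 kcal/mol for the barrier in electronic energy above the separated molecules at PBE0-D3(BJ)/def2-TZVP//B3LYP-D3(BJ)/def2-SVP in the gas phase came out 6.5 kcal/mol too high. Beyond the saddle point lies a reaction energy of -60.5 kcal/mol between the separate, relaxed molecules of the two sides, in electronic energy at PBE0-D3(BJ)/def2-TZVP//B3LYP-D3(BJ)/def2-SVP in the gas phase.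

Which pair of orbitals faces the narrower gap? The gap from the HOMO of partner A to the LUMO of partner B at B3LYP-D3(BJ)/def2-SVP, 4.2 eV, is smaller than the gap from the HOMO of partner B to the LUMO of partner A at B3LYP-D3(BJ)/def2-SVP, 6.3 eV.

Now for the look of the saddle point, and here you need two definitions. Charges are IAO charges and bond orders are Wiberg bond orders in the IAO basis, at B3LYP-D3(BJ)/def2-SVP. What has moved between the molecules? Partner A has given up 0.15 e of charge at the transition state, and partner B has taken up 0.15 e of charge at the transition state. The new bonds show a bond order of 0.20 for C3-C8 at the transition state and a bond order of 0.41 for C9-C6. In the old diene you find a bond order of 1.32 for C2-C4, a bond order of 1.52 for C3-C2 and a bond order of 1.43 for C4-C9. The alkyne carbons carry a bond order of 2.33 for C8-C6.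

How far have the new bonds come? C3-C8 has made 20% of its change in bond order, and C9-C6 has made 41% of its change in bond order. The two forming bonds have made 31% of their change in bond order on average, with a synchronicity of 0.66 at the transition state. The path runs in one stage. The blind forecast that the transition state would be central does not hold: this is an early transition state. For steps of this kind the more reliable ωB97M-V/def2-TZVP puts the reaction energy about 3 kcal/mol higher than PBE0-D3(BJ)/def2-TZVP does, which would make it about -58 kcal/mol for this step. ωB97M-V/def2-TZVP also gives this step a barrier of 19.9 kcal/mol.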